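We start with what is drawn on the board: `C[C:8]1(C)[C:2](=O)[CH:1]=[C:4]1Cl` and `C[C:4]1=[CH:1][C:2](=O)[C:8]1(C)C`, two four-membered rings, each with a carbonyl group. Two methyl groups sit on C8, and C8 is bonded to the carbonyl carbon C2 and to C4. C2-C8 breaks, and we can write the whole change for the chloro member as `C[C:8]1(C)[C:2](=O)[CH:1]=[C:4]1Cl>>C[C:8](C)=[C:4](Cl)[CH:1]=[C:2]=O`. C2-C1 rises to a double bond, C4-C8 rises to a double bond, and C1-C4 drops to a single bond. The methyl member changes the same bonds: `C[C:4]1=[CH:1][C:2](=O)[C:8]1(C)C>>C[C:4]([CH:1]=[C:2]=O)=[C:8](C)C`. The one change is the group on C4, chlorine in one member and a methyl group in the other. C4 stands next to C8, one end of the breaking bond.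

The forecaster reasoned that the chlorine lone pair would donate into the carbonyl through C1 and keep the closed ring comfortable. It expected that lone pair to gain less at the transition state, and it expected the inductive withdrawal of chlorine to destabilise that structure. The forecaster argued that a methyl group would donate mildly in both reactant and transition state and would stabilise the forming double bond between C4 and C8. The forecaster concluded that the methyl member would have the lower barrier, and it assumed that the distance of the group from the breaking bond would temper the gap.

Unless something else is named, an energy here is an electronic energy at ωB97M-V/def2-TZVP on geometries from B3LYP-D3(BJ)/def2-SVP in the gas phase, and a barrier is counted from the minimum at the reactant end of the path. The blind forecast that the methyl member would have the lower barrier does not hold: the barrier in electronic energy above the minimum at the reactant end of the path at ωB97M-V/def2-TZVP//B3LYP-D3(BJ)/def2-SVP in the gas phase for the chloro member, 29.6 kcal/mol, is lower than that for the methyl member, 32.6 kcal/mol. Now the size of the gap: the blind forecast of 1.5 kcal/mol for the gap by which the methyl member would lie below the other, both barriers taken in electronic energy above the minimum at the reactant end of the path at ωB97M-V/def2-TZVP//B3LYP-D3(BJ)/def2-SVP in the gas phase, came out 4.5 kcal/mol too large. With chlorine in place of the methyl group on C4, the barrier in electronic energy above the minimum at the reactant end of the path at ωB97M-V/def2-TZVP//B3LYP-D3(BJ)/def2-SVP in the gas phase of the chloro member lies 3.0 kcal/mol below that of the methyl member.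

Let us now look at the two transition states. Bond orders are Wiberg bond orders in the IAO basis, at B3LYP-D3(BJ)/def2-SVP. The varied group stands next to C8, and the bond to ask about is C2-C8. C2-C8 at the transition state of the methyl member, 2.12 Å, and that bond at the transition state of the chloro member, 2.11 Å, are about the same. As for the position along the path, the transition state is central in both members.

Where does each step end? The reaction energy in electronic energy between the minima at the two ends of the path at ωB97M-V/def2-TZVP//B3LYP-D3(BJ)/def2-SVP in the gas phase for the chloro member, 0.9 kcal/mol, is lower than that for the methyl member, 4.0 kcal/mol.

One last look at the two barriers, from the calculation that supplied the geometries. The chloro member has a 25.5 kcal/mol barrier in electronic energy above the minimum at the reactant end of the path at B3LYP-D3(BJ)/def2-SVP in the gas phase for the chloro member. The methyl member has a 29.1 kcal/mol barrier in electronic energy above the minimum at the reactant end of the path at B3LYP-D3(BJ)/def2-SVP in the gas phase for the methyl member.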